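Problem. The reactant `[H]/N=C(O)/C(O)=N\[H]` closes to the four-membered ring `Oc1[nH][nH]c1O`, written with labels as `[H]/[N:9]=[C:1](O)/[C:5](O)=[N:2]\[H]>>O[c:1]1[nH:9][nH:2][c:5]1O`. How high is the barrier above the reactant, and what is the N2-N9 distance at the transition state? The energies are electronic energies at B3LYP-D3/TZVP in the gas phase, each side as the set optimised it: the energies and the saddle point come from the RGD1 data set, which assigned the saddle point to this reaction with a trained classifier and reports no path followed from it at a DFT level. Ours are the bond orders (Wiberg, IAO basis) and the IAO charges, at B3LYP-D3(BJ)/def2-SVP on the set's geometries.

Solution. Read the drawn structures side by side. In the reactant N9 is doubly bonded to C1, N2 is doubly bonded to C5, and a single bond joins the two carbons, each of which carries a hydroxyl group. In the product N2-N9 is a new bond. C1-N9 drops to a single bond, C5-N2 drops to a single bond, and C5-C1 rises to a double bond. The reacting atoms are these four, so the transition state is a ring of four atoms.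

The forecaster reasoned that the product should lie high in energy, because two strong carbon-nitrogen pi bonds would be traded for a weak nitrogen-nitrogen bond and one carbon-carbon pi bond. It reasoned that reopening such a weak bond should be cheap. The forward barrier was expected to be the energy cost of the reaction plus that cheap reopening. For the distance, the forecaster reasoned from related carbon ring closures, and it expected the smaller nitrogen atoms and a product-like geometry to bring the two nitrogens closer.

For the balance between the two sides the calculation gives a 63.5 kcal/mol reaction energy. Reopening the ring has a reverse barrier above the product that comes to 20.8 kcal/mol. The closure itself faces a barrier above the reactant that comes to 84.4 kcal/mol. The blind forecast of 64.0 kcal/mol for the barrier came out 20.4 kcal/mol too low.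

Now the geometry. The saddle point is late. The optimised saddle point has an N2-N9 distance of 1.90 Å at the transition state, and N2-N9 stands at 66% of its change in bond order. On that distance: the forecast of 1.95 Å for N2-N9 came out 0.05 Å too long, which counts as a hit.

The answer: a barrier of 84.4 kcal/mol above the reactant at B3LYP-D3/TZVP; N2-N9 at 1.90 Å at the transition state.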